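`CO[C@@H:4]1[C:6](=O)[CH:1]=[C:8]1O[Si](C)(C)C>>CO/[CH:4]=[C:8](/O[Si](C)(C)C)[CH:1]=[C:6]=O`

`CCC[C:8]1=[CH:1][C:6](=O)[C@H:4]1OC>>CCC/[C:8]([CH:1]=[C:6]=O)=[CH:4]/OC`

Taken from left to right as drawn, the one reaction is an electrocyclic ring opening of a cyclobutenone to a vinylketene and so is the other.

On both sides of each reaction, the trimethylsiloxy member and the propyl member alike carry a methoxy group on C4, a hydrogen on C1 and an oxygen doubly bonded to C6. The left-hand side of each reaction is a four-membered carbon ring, with C4, C6, C1 and C8 in that sequence around it: C4 also bears a hydrogen, C6 is a ketone carbon, and C1 and C8 are joined by the ring double bond. The right-hand side of each is an open chain of these four carbons, running C4, C8, C1, C6. The ring bond C6-C4 breaks. C8-C4 rises to a double bond, C1-C8 drops to a single bond, and C6-C1 rises to a double bond, which leaves C6 with two double bonds, one to C1 and one to oxygen. The one changed group stands on C8: the trimethylsiloxy member has a trimethylsiloxy group there, attached through its oxygen, and the propyl member has a propyl group, attached through a methylene carbon. On each side this group sits directly on C8, an atom whose bonds to C4 and C1 change and which is bonded to C4, one end of the bond that breaks.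

For both members the reaction energy is taken between the reactant and the product, each at its lowest located minimum, right-hand side less left-hand side; the same structures, optimised at B3LYP-D3(BJ)/def2-SVP, are used for both kinds of energy, and the harmonic frequencies come from that level; the level B3LYP-D3(BJ)/def2-SVP and the gas phase are common to the four reaction energies; reaction energies are ranked with their signs, the more negative being the lower, and not ranked at 1.0 kcal/mol or less apart; in the free energies the temperature is 298.15 K and each molecule is an ideal gas at 1 atm. The reaction energies in electronic energy are 3.7 kcal/mol (the trimethylsiloxy member) and -5.8 kcal/mol (the propyl member): a difference of 9.5 kcal/mol, and the propyl member lies lower. In free energy the trimethylsiloxy member shows a reaction energy of 0.6 kcal/mol, the propyl member one of -7.8 kcal/mol, so that the propyl member lies 8.4 kcal/mol lower. Run the propyl member's reaction forwards and the trimethylsiloxy member's backwards, on paper: the energy of that exchange is the propyl member's reaction energy less the trimethylsiloxy member's. As the kind of energy changes, the trimethylsiloxy member's reaction energy shifts by -3.1 kcal/mol, the propyl member's by -2.0 kcal/mol; with its sign, the difference is -9.5 kcal/mol before and -8.4 kcal/mol after the change, 1.1 kcal/mol apart. From 256 reactions of this class 275 pairs were formed and counted: by size, reaction energies shift by 2.0 kcal/mol in the median and differences change by 0.5 kcal/mol; eight in ten differences change by no more than 1.0 kcal/mol; for the 198 pairs that can be ranked in electronic energy, the ranking in free energy is the same in 188, reversed in none and too close to call in 10; that count includes this pair. Looking ahead to the next pair of this class, the difference in electronic energy is kept as the estimate in free energy, with 1.0 kcal/mol either way covering eight cases out of ten; in 188 of the 198 ranked pairs the lower member stays the same; the 0.5 kcal/mol of a difference compares with 2.0 kcal/mol for a reaction energy on its own: at least double; the accuracy of the harmonic treatment is not what these counts test. This pair: a change of 1.1 kcal/mol in the difference, outside the 1.0 kcal/mol that covers eight pairs in ten; and the propyl member keeps the lower reaction energy from electronic energy to free energy.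

How often such an estimate holds was counted on some computed cases of the class; for further cases it may hold less often.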